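`C[C:6](C(F)F)=[CH2:7].O=[N+]([O-])c1cccc([C:8](=[O:4])[O:5][OH:9])c1`

Start with the drawing, and look at what sits on the reacting atoms. In the alkene, C6 carries a methyl group and a difluoromethyl group, and C7 is a methylene end. In the peracid, O9 carries H9 and is bonded to O5. O5 is bonded to the carbon C8, which also carries the carbonyl oxygen O4, and a nitro group stands meta to C8 on the ring. You can see the whole step here: `C[C:6](C(F)F)=[CH2:7].O=[N+]([O-])c1cccc([C:8](=[O:4])[O:5][OH:9])c1>>C[C@:6]1(C(F)F)[CH2:7][O:9]1.O=[N+]([O-])c1cccc([C:8]([OH:4])=[O:5])c1`. The step drawn here, read from left to right, is an epoxidation of an alkene by a peracid (the Prilezhaev reaction).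

What must change? C7-O9 and C6-O9 form, O9-O5 and O9-H9 break, and H9-O4 forms.

How high should the climb be? The forecaster reasoned that O9 would reach both alkene carbons in one cyclic transition state. It thought the methyl group would help the alkene and the difluoromethyl group would roughly cancel that help. It argued that the nitro group would make O9 more electrophilic and lower the barrier. The forecaster judged that the barrier would sit a bit above that of an electron-rich alkene. And the energy of the whole step? The forecaster reasoned that a weak oxygen-oxygen bond and a carbon-carbon pi bond would be traded for two strong carbon-oxygen bonds. It expected that trade to release energy.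

Now to the calculation. Barriers are counted from the separated molecules; unless something else is named they are given in electronic energy, in the gas phase, at ωB97M-V/def2-TZVP//B3LYP-D3(BJ)/def2-SVP. For the saddle point of this step, the calculation finds a 22.9 kcal/mol barrier in electronic energy above the separated molecules at ωB97M-V/def2-TZVP//B3LYP-D3(BJ)/def2-SVP in the gas phase. The blind forecast of 17.0 kcal/mol for the barrier in electronic energy above the separated molecules at ωB97M-V/def2-TZVP//B3LYP-D3(BJ)/def2-SVP in the gas phase came out 5.9 kcal/mol too low.

But which barrier do you mean? With zero-point energy you reach a 22.5 kcal/mol barrier in electronic energy with zero-point energy above the separated molecules at ωB97M-V/def2-TZVP//B3LYP-D3(BJ)/def2-SVP in the gas phase. Going from electronic energy to electronic energy with zero-point energy at B3LYP-D3(BJ)/def2-SVP in the gas phase moves the barrier, counted from the separated molecules, by 0.4 kcal/mol, which counts as about the same.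

What about enthalpy? The enthalpy of activation is the enthalpy of the saddle point minus that of the starting molecules, so it holds the electronic energy, the zero-point energy and the thermal terms, but no entropy term. For this step you get a 22.6 kcal/mol barrier in enthalpy above the separated molecules at ωB97M-V/def2-TZVP//B3LYP-D3(BJ)/def2-SVP in the gas phase. Going from electronic energy to enthalpy at B3LYP-D3(BJ)/def2-SVP in the gas phase moves the barrier, counted from the separated molecules, by 0.3 kcal/mol, which counts as about the same.

And free energy? The step has a 34.0 kcal/mol barrier in free energy (harmonic, 1 atm) above the separated molecules at ωB97M-V/def2-TZVP//B3LYP-D3(BJ)/def2-SVP in the gas phase. Going from electronic energy to free energy (harmonic, 1 atm) at B3LYP-D3(BJ)/def2-SVP in the gas phase raises the barrier, counted from the separated molecules, by 11.1 kcal/mol. Change the standard state and you have a 32.1 kcal/mol barrier in free energy (harmonic, 1 M) above the separated molecules at ωB97M-V/def2-TZVP//B3LYP-D3(BJ)/def2-SVP in the gas phase. Treat the low modes after Grimme and the value is a 35.9 kcal/mol barrier in free energy (low modes after Grimme, 1 atm) above the separated molecules at ωB97M-V/def2-TZVP//B3LYP-D3(BJ)/def2-SVP in the gas phase. Change both and the step shows a 34.0 kcal/mol barrier in free energy (low modes after Grimme, 1 M) above the separated molecules at ωB97M-V/def2-TZVP//B3LYP-D3(BJ)/def2-SVP in the gas phase.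

Now keep the geometries and swap the level. The barrier in electronic energy above the separated molecules in the gas phase, always with the saddle point and the minima on both sides as optimised at B3LYP-D3(BJ)/def2-SVP, comes to 11.8 kcal/mol at B3LYP-D3(BJ)/def2-SVP, 25.0 kcal/mol at M06-2X/6-311+G(d,p), 24.3 kcal/mol at M06-2X/6-31G(d), 17.1 kcal/mol at PBE0-D3(BJ)/def2-TZVP and 22.9 kcal/mol at ωB97M-V/def2-TZVP. How far does each stand from the level of the geometries? Going from B3LYP-D3(BJ)/def2-SVP to PBE0-D3(BJ)/def2-TZVP//B3LYP-D3(BJ)/def2-SVP, in electronic energy in the gas phase, raises the barrier, counted from the separated molecules, by 5.3 kcal/mol. Going from B3LYP-D3(BJ)/def2-SVP to M06-2X/6-31G(d)//B3LYP-D3(BJ)/def2-SVP, in electronic energy in the gas phase, raises the barrier, counted from the separated molecules, by 12.5 kcal/mol. Going from B3LYP-D3(BJ)/def2-SVP to M06-2X/6-311+G(d,p)//B3LYP-D3(BJ)/def2-SVP, in electronic energy in the gas phase, raises the barrier, counted from the separated molecules, by 13.2 kcal/mol.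

Where does the step lead? The step has a reaction energy of -51.9 kcal/mol in electronic energy between the separate, relaxed molecules of the two sides at ωB97M-V/def2-TZVP//B3LYP-D3(BJ)/def2-SVP in the gas phase. The blind forecast of -54.0 kcal/mol for the reaction energy in electronic energy between the separate, relaxed molecules of the two sides at ωB97M-V/def2-TZVP//B3LYP-D3(BJ)/def2-SVP in the gas phase came out 2.1 kcal/mol too low. The path shows a reaction energy of -55.0 kcal/mol in electronic energy between the minima at the two ends of the path at ωB97M-V/def2-TZVP//B3LYP-D3(BJ)/def2-SVP in the gas phase. The same path has a reaction energy of -54.7 kcal/mol in electronic energy between the minima at the two ends of the path at B3LYP-D3(BJ)/def2-SVP in the gas phase.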